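Start with the drawing: `CC(=O)O[C:3]1=[C:1](C)[CH2:4]C[CH2:9]1>>CC(=O)O[C:3]1=[CH:9]C[CH:4]=[C:1]1C.[H][H]`. Both reactants are five-membered rings. In this one, C3 carries the acetoxy group and C1 carries a methyl group, and the two are joined by the ring double bond. C9 sits beside C3, and C4 sits beside C1. H9 is on C9 and H4 is on C4. Reading across the arrow, H4-C4 breaks, C9-H9 breaks and H4-H9 forms, so dihydrogen leaves the ring. C4-C1 and C3-C9 each rise to a double bond, and C1-C3 drops to a single bond, all in the same step. The ring product here is `CC(=O)OC1=CCC=C1C`.

Swap the acetoxy group for a methoxy group and the reactant is `CO[C:3]1=[C:1](C)[CH2:4]C[CH2:9]1`, with the same labels. That is the whole change. The varied group stands on C3, and C3 keeps that group through the step. C3 loses no atom, but it is the neighbour of C9, which loses H9.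

The forecaster reasoned that the methoxy oxygen would donate its lone pair strongly into the ring double bond. It reasoned that the reactant would gain more from this than the transition state, where the electrons would be spread around the cyclic array. The forecaster thought the acetoxy oxygen would donate far less, because the ester carbonyl would tie up its lone pair. It expected less to be lost on the way to the transition state. The group would be a spectator to the breaking bonds, so the forecaster expected a small gap with the acetoxy member slightly easier.

Here the level is ωB97M-V/def2-TZVP//B3LYP-D3(BJ)/def2-SVP in the gas phase, energies are told in electronic energy and a barrier is measured from the reactant at its lowest located minimum, save where something else is named. The blind forecast that the acetoxy member would have the lower barrier does not hold: the barrier in electronic energy above the reactant at its lowest located minimum at ωB97M-V/def2-TZVP//B3LYP-D3(BJ)/def2-SVP in the gas phase for the acetoxy member, 66.7 kcal/mol, is higher than that for the methoxy member, 63.7 kcal/mol. On the size of the gap: the blind forecast of 1.5 kcal/mol for the gap by which the acetoxy member would lie below the other, both barriers taken in electronic energy above the reactant at its lowest located minimum at ωB97M-V/def2-TZVP//B3LYP-D3(BJ)/def2-SVP in the gas phase, came out 4.5 kcal/mol too large. Going from the acetoxy member to the methoxy member, the barrier in electronic energy above the reactant at its lowest located minimum at ωB97M-V/def2-TZVP//B3LYP-D3(BJ)/def2-SVP in the gas phase of the methoxy member lies 3.0 kcal/mol below that of the acetoxy member.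

Now each member's transition state. Bond orders are Wiberg bond orders in the IAO basis and charges are IAO charges, at B3LYP-D3(BJ)/def2-SVP. C9 stands right beside the group, one bond from C3. The thing to ask about there is its charge. The charge on C9 at the transition state of the methoxy member, -0.23 e, is more negative than that at the transition state of the acetoxy member, -0.19 e.

Next, the two bonds to hydrogen that break, one on each side of the ring. For these, at the transition state of the acetoxy member, H4-C4 and C9-H9 are about equally far along, and H4-C4 and C9-H9 are about equally far along at the transition state of the methoxy member. As for the place on the path, the transition state is central in both members. The two members are about the same in the mean share of their change in bond order that the three forming and breaking bonds have made, the charge on H4, the charge on C4, the charge on H9 and the synchronicity, all at the transition state.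

Then the end of the step, with the ring product and dihydrogen apart. The reaction energy in electronic energy between the separate, relaxed molecules of the two sides at ωB97M-V/def2-TZVP//B3LYP-D3(BJ)/def2-SVP in the gas phase for the acetoxy member, 33.3 kcal/mol, is higher than that for the methoxy member, 29.0 kcal/mol.

Last item, the two barriers again, this time with the method used for the geometries: the barrier in electronic energy above the reactant at its lowest located minimum at B3LYP-D3(BJ)/def2-SVP in the gas phase for the methoxy member, 59.8 kcal/mol, is lower than that for the acetoxy member, 62.2 kcal/mol.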